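The methoxy member is `CO[CH:6]=[C:4]=O.COC(=O)OC[CH:3]=[O:1]>>COC(=O)OC[C@@H:3]1[C@@H:6](OC)[C:4](=O)[O:1]1`, and the fluoro member is `O=[C:4]=[CH:6]F.COC(=O)OC[CH:3]=[O:1]>>COC(=O)OC[C@H:3]1[C@H:6](F)[C:4](=O)[O:1]1`. The two reactions shown share their class: either one, taken from left to right as drawn, is a [2+2] cycloaddition of a ketene with a carbonyl compound to a beta-lactone.

The single change between the two members is the group on C6: a methoxy group in the methoxy member, a fluoro group in the fluoro member. The left-hand side of each reaction holds two separate molecules, a ketene and an aldehyde. In the ketene, C6 is double-bonded to C4, and C4 also bears a doubly bonded oxygen. In the aldehyde, C3 is double-bonded to O1. The right-hand side of each reaction is one molecule, a beta-lactone with a four-membered ring. The ring runs through C3, C6, C4 and O1. In both members, C6-C3 forms between the end carbon of the ketene and the aldehyde carbon. C4-O1 forms between the central ketene carbon and the aldehyde oxygen. C6-C4 drops to a single bond, and C3-O1 drops to a single bond. On the left-hand side, the changed group is bound to C6 as the end carbon of the ketene. On the right-hand side, it is bound to C6 as the ring carbon flanked by C3 and C4. The group therefore sits directly on an atom whose bonds change.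

For both members the reaction energy is taken between the separate, relaxed molecules of the two sides, right-hand side less left-hand side; reactants and products keep the structures optimised at B3LYP-D3(BJ)/def2-SVP, at whichever level their energy is computed; gas phase and electronic energy are common to the four reaction energies; reaction energies are ranked with their signs, the more negative being the lower, and not ranked at 1.0 kcal/mol or less apart. The methoxy member has a reaction energy of -42.0 kcal/mol at M06-2X/def2-TZVP, the fluoro member one of -44.6 kcal/mol; the difference comes to 2.6 kcal/mol, and the lower value belongs to the fluoro member. For the reaction energy at ωB97M-V/def2-TZVP the calculation returns -43.7 kcal/mol for the methoxy member and -46.0 kcal/mol for the fluoro member, so that the fluoro member lies 2.3 kcal/mol lower. Subtracting the methoxy member's reaction energy from the fluoro member's gives the energy of a formal exchange: the fluoro member's reaction forwards, the methoxy member's backwards. From M06-2X/def2-TZVP to ωB97M-V/def2-TZVP, -1.7 kcal/mol is the shift of the methoxy member's reaction energy and -1.4 kcal/mol that of the fluoro member's; that takes the difference from -2.6 kcal/mol to -2.3 kcal/mol: a change of 0.3 kcal/mol. From 357 reactions of this class 461 pairs were formed and counted: one reaction energy shifts by 1.6 kcal/mol and a pair's difference by 0.3 kcal/mol (median sizes); in eight pairs out of ten the difference changes by 0.5 kcal/mol at most; a lower member is named at M06-2X/def2-TZVP in 388 pairs; at ωB97M-V/def2-TZVP that member stays lower in 384, gives way in none, and the call is too close in 4; this pair was itself counted for the class. For a pair of the class that was not counted, take the difference at ωB97M-V/def2-TZVP to be its value at M06-2X/def2-TZVP: within 0.5 kcal/mol of that value eight times out of ten; of the 388 ranked pairs the ranking survives in 384; for a single reaction energy the median shift is 1.6 kcal/mol: at least twice a difference's 0.3 kcal/mol; agreement between the two settings is counted; the accuracy of either level is a separate matter. The rule, applied to this pair, misses by 0.3 kcal/mol, within the 0.5 kcal/mol allowed; the ranking is the same both times: the fluoro member lies lower at M06-2X/def2-TZVP and at ωB97M-V/def2-TZVP.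

How often such an estimate holds was counted on some computed cases of the class; for further cases it may hold less often.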